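`[Cl:2][C:1][Cl:5].CC(C)C(C)(C)[C:9]#[CH:8]>>CC(C)C(C)(C)[C:9]1=[CH:8][C:1]1([Cl:2])[Cl:5]`

`[Cl:2][C:1][Cl:5].CC(C)(c1ccc(Br)cc1)[C:9]#[CH:8]>>CC(C)(c1ccc(Br)cc1)[C:9]1=[CH:8][C:1]1([Cl:2])[Cl:5]`

The pair shown is made of two reactions of a single class: from left to right as drawn, an addition of a singlet carbene to an alkyne (a cyclopropene forms) each time.

One group is swapped between the two structures: the isopropyl member has an isopropyl group where the 4-bromophenyl member has a 4-bromophenyl group. The rest of the drawing is common to both, and I read the two reactions as one. The left-hand side of each holds two separate molecules. One is dichlorocarbene, a carbon C1 with two bonds, to Cl2 and Cl5. The other is a terminal alkyne: C8 carries a hydrogen, and C9 carries the substituted carbon. The right-hand side holds one molecule, a cyclopropene with a three-membered ring. The ring atoms are C1, C8 and C9, and C1 carries both chlorines. Two bonds are new on that side: C1-C8 and C1-C9. C8-C9 is drawn triple on the left and double on the right. No connection between two atoms is gone; at that bond, one line of the three is. The changed group sits on none of C1, C8 and C9, and next to none of them. It hangs on a carbon that also carries two methyl groups, and that carbon is bonded to C9. On both sides of each reaction the group stands at that place, one carbon away from C9.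

Structures are not part of the comparison: reactants and products are those of B3LYP-D3(BJ)/def2-SVP, and so are the harmonic frequencies; a difference of 1.0 kcal/mol or less is too close to call; above that, the lower reaction energy is the more negative or less positive one; neither the level nor the medium changes: each number is a reaction energy at B3LYP-D3(BJ)/def2-SVP in the gas phase; for both members the reaction energy is taken between the separate, relaxed molecules of the two sides, right-hand side less left-hand side; in the free energies the temperature is 298.15 K and each molecule is an ideal gas at 1 atm; both reactions join two molecules into one; the entropy lost with the free motion of two molecules enters only the free energy, with a plus sign.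

The isopropyl member's reaction energy in electronic energy amounts to -75.5 kcal/mol, the 4-bromophenyl member's to -74.1 kcal/mol, so that the isopropyl member lies 1.4 kcal/mol lower.

For the reaction energy in free energy the calculation returns -59.1 kcal/mol for the isopropyl member and -58.2 kcal/mol for the 4-bromophenyl member; with a difference of 0.9 kcal/mol no lower member is named.

The 4-bromophenyl member's reaction energy less the isopropyl member's equals the energy of an exchange on paper, in which the 4-bromophenyl member's reaction runs forwards and the isopropyl member's backwards.

On going from electronic energy to free energy the reaction energy of the isopropyl member shifts by +16.4 kcal/mol, the one of the 4-bromophenyl member by +15.9 kcal/mol; the difference was +1.4 kcal/mol and becomes +0.9 kcal/mol: a change of 0.5 kcal/mol.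

For this class the count runs over 177 pairs, which draw on 135 reactions: a pair's difference changes by a median of 0.5 kcal/mol, against 15.8 kcal/mol for a reaction energy alone, both as sizes; in eight pairs out of ten the change is 1.0 kcal/mol or less; for the 79 pairs that can be ranked in electronic energy, the ranking in free energy is the same in 53, reversed in none and too close to call in 26; that count includes this pair.

For a pair of the class that was not counted, take the difference in free energy to be its value in electronic energy: within 1.0 kcal/mol of that value eight times out of ten; the ranking is kept in 53 of 79 ranked pairs; one reaction energy alone shifts by 15.8 kcal/mol in the median, at least double the 0.5 kcal/mol of a difference; what is measured is the change of the kind of energy, not the error of the harmonic treatment.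

Carried over unchanged, this pair's difference would be off by 0.5 kcal/mol, within the 1.0 kcal/mol allowed; and a ranking is possible in electronic energy (the isopropyl member lower) but not in free energy.

How often such an estimate holds was counted on some computed cases of the class; for further cases it may hold less often.

For steps of this kind the more reliable ωB97M-V/def2-TZVP puts the electronic reaction energy about 6 kcal/mol higher than B3LYP-D3(BJ)/def2-SVP does.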